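In `[CH2:9]=[S+:3][O-:7].C[C:1]#[C:6]C(F)(F)F>>C[C:1]1=[C:6](C(F)(F)F)[O:7][S:3][CH2:9]1`, one reactant is a chain of three heavy atoms: C9 is a methylene end with two hydrogens, doubly bonded to S3, and S3 carries O7. As drawn, S3 bears a formal positive charge and O7 a formal negative charge. The other reactant is an alkyne with different groups at its two ends: C1 carries a methyl group and C6 a trifluoromethyl group, so neither alkyne carbon has a hydrogen. The two ends of the chain are C9 and O7, and S3 stands between them. The alkyne can meet this chain in two orientations. The product as drawn has C9 on C1, the carbon with the methyl group, and O7 on C6, the carbon with the trifluoromethyl group. Two bonds form in this step: C9-C1 forms at the methylene end and O7-C6 forms at the oxygen end. Of these, C9-C1 joins carbon to carbon and O7-C6 joins oxygen to carbon. C9-S3 drops to a single bond, and C1-C6 drops to a double bond. The product is a five-membered ring: C1 is bonded to C6, C6 to O7, O7 to S3, S3 to C9, and C9 to C1. The formal charges of the reactant are absent from the drawn product. The methylene carbon C9 keeps its two hydrogens and is now a ring carbon, the methyl group remains on C1, and the trifluoromethyl group remains on C6. At the saddle point the reacting atoms form a ring of five atoms.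

Each number in a solvent rests on single points at the gas-phase geometries, in electronic energy at B3LYP-D3(BJ)/def2-SVP, and is set against the gas phase; the barrier is counted from the complex of the two partners; up to 0.5 kcal/mol counts as about the same. In the calculation, the addition has a barrier of 17.6 kcal/mol in the gas phase. With the conductor-like model, acetonitrile raises the barrier by 1.4 kcal/mol; toluene raises it by 0.8 kcal/mol. With SMD, acetonitrile raises the barrier by 0.3 kcal/mol; toluene lowers it by 0.1 kcal/mol: both count as about the same as in the gas phase. For acetonitrile SMD leaves the barrier 1.1 kcal/mol below the conductor-like model's, the larger of the two gaps between the models. By charge is meant the IAO charge. The labelled atoms are the methylene carbon C9, S3 and O7 of the one reactant and the alkyne carbons C1 and C6 of the other; at them C9-C1 and O7-C6 form, C9-S3 drops to a single bond and C1-C6 drops to a double bond. Signs aside, the labelled atoms bear 0.49 e less charge at the transition state than at the reactant end of the path. In every 100 steps computed alike whose labelled atoms bear over 0.10 e less charge, signs aside, at the transition state, acetonitrile in the conductor-like model lowers the barrier in 30, raises it in 35 and leaves it about the same in 35: this step belongs to the 35 with the higher barrier; in SMD acetonitrile leaves this step's barrier about the same. A basis as small as def2-SVP describes oxidised sulfur poorly. B3LYP-D3(BJ)/def2-SVP puts this step's gas-phase barrier too low: on the same geometries ωB97M-V/def2-TZVP gives 25.2 kcal/mol.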